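Groups first, as drawn: `CO/[C:1]([C:4](C(F)(F)F)=[O:7])=[C:6](\C)[O:8][C:9](C)=O>>CO/[C:1](=[C:4](\C(F)(F)F)[O:7][C:9](C)=O)[C:6](C)=[O:8]`. The reactant has a three-carbon chain, C4, C1 and C6, with an oxygen on each end: O7 on C4 and O8 on C6. The middle atom C1 carries a methoxy group and is double-bonded to C6. C6 carries a methyl group as well as O8. C4 is a ketone carbon, double-bonded to O7, and its other substituent is a trifluoromethyl group. O8 is an ester oxygen: it links C6 to C9, the carbonyl carbon of an acetyl group, and C9 bears a methyl group and its own doubly bonded oxygen. The reactant is an enol acetate, with a trifluoroacetyl group on the alkene carbon C1. In the reaction the acetyl group crosses from one end of the chain to the other: O7-C9 forms and O8-C9 breaks. Along the chain, C4-C1 rises to a double bond and C1-C6 drops to a single bond. O7-C4 drops to a single bond and C6-O8 rises to a double bond. What is new in the product is the enol acetate at the other end: C4 now bears the acetate oxygen O7 next to its trifluoromethyl group, and C6 is a ketone carbon.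

Of this reaction's class 35 reactions are computed by us and summarised on a card (the numbers of one class's reactions, counted together); each is, as drawn, a 1,5-shift of an acyl group between the two oxygens of an enol ester of a 1,3-dicarbonyl compound; without exception they start from an enol formate, acetate or other ester formed at the acetyl group of a 1,3-diketone, or an enol acetate formed at the formyl group of a 3-oxoaldehyde; each holds 14 to 23 non-hydrogen atoms in all. Measured from the minimum at the reactant end of the path, every barrier here is an electronic energy at ωB97M-V/def2-TZVP//B3LYP-D3(BJ)/def2-SVP in the gas phase. From 12.4 kcal/mol to 16.6 kcal/mol run the middle eight tenths of the card's barriers; the median of all is 14.5 kcal/mol. As an estimate for a member left out, the median of the others has a mean absolute error of 1.1 kcal/mol; for 77% of the members it lies within two kcal/mol. The card's estimate for this reaction, made without it, comes to 14.5 kcal/mol. The calculation on this reaction itself puts the barrier at 17.2 kcal/mol. Of the card's barriers eight in ten fill a range, and this one lies over its upper end. By 2.7 kcal/mol the estimate is too low: a miss larger than the card's mean error, 1.1 kcal/mol. At the saddle point, in eight of ten of the card's reactions O7-C9 measures between 1.67 Å and 1.78 Å; the card's estimate is 1.75 Å, the calculated length 1.77 Å; in eight of ten of the card's reactions O8-C9 measures between 1.68 Å and 1.80 Å; the card's estimate is 1.76 Å, the calculated length 1.78 Å.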